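Step to keep on file: `CC(C)(C)[N+:7](=[CH2:9])[O-:5].N#C[C:1](C#N)=[CH2:8]>>CC(C)(C)[N:7]1[CH2:9][CH2:8][C:1](C#N)(C#N)[O:5]1`.

Bonds to make: C9-C8 and O5-C1. Nothing breaks outright in the drawing, and every pair of atoms bonded on the left is still bonded on the right. N7-O5 is drawn single on both sides of the arrow. C9-N7 drops to a single bond. C8-C1 drops to a single bond.

As drawn, from left to right, this step is a 1,3-dipolar cycloaddition of a nitrone to an alkene.

Now the partners, atom by atom. The nitrone is `[CH2:9]=[N+:7]([O-:5])C(C)(C)C`, and its reacting stretch is three atoms long: C9, N7, O5. C9 is a methylene end, carrying two hydrogens and bonded to N7 and nothing else heavy. N7 sits in the middle with the formal plus charge, double-bonded to C9, single-bonded to O5, and it also bears the tert-butyl group. O5 is a terminal oxygen with the formal minus charge. So the one substituent on the reacting atoms of the nitrone is that tert-butyl group on N7, and the carbon attached to N7 has three methyl groups and no hydrogen.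

The alkene is `[CH2:8]=[C:1](C#N)C#N`, with two reacting atoms, C8 and C1. C8 is a bare methylene end with two hydrogens. C1 has no hydrogen and carries both cyano groups. All the substitution of the alkene therefore stands on one carbon, and its two ends are unlike as drawn.

Which end goes where: methylene end C9 joins methylene end C8, and O5 joins C1, the carbon with the cyano groups.

The product is `CC(C)(C)[N:7]1[CH2:9][CH2:8][C:1](C#N)(C#N)[O:5]1`. Walk round it: N7, C9, C8, C1, O5 and back to N7, a saturated five-membered ring with nitrogen and oxygen as neighbours. C9 and C8 are now two adjacent methylene groups. C1 is bonded to O5, to C8 and to both cyano groups. N7 keeps its tert-butyl group, and the formal charges are gone.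

At the saddle point, the reacting atoms form a ring of five atoms.

A bond's progress is the share made of its change in Wiberg bond order from end to end of the path; the energies, electronic, in the gas phase, at B3LYP-D3(BJ)/def2-SVP, count from the complex of the two partners. 5.1 kcal/mol is the barrier, -13.3 kcal/mol the reaction energy. The saddle point in numbers: C9-C8 2.03 Å (bond order 0.48) and O5-C1 2.44 Å (bond order 0.18). On the mean the two forming bonds have come 31% of their way at the saddle point; the 415 steps of its class computed alike show a median of 39%, eight of ten between 30% and 42%: this step lies at the lower edge of that span, within a point of its end. Halved at the median of their reaction energies, -20.9 kcal/mol, these steps show a median of 37% at the saddle points of the more downhill half and of 41% in the other half: in this class the bonds have come less far at the saddle points of the more downhill steps; this step is of the less downhill half. Three classes, computed alike and ordered by their median reaction energies, each with that median and, behind it, the median of how far the bonds have come at its saddle points: a 1,3-dipolar cycloaddition of an azimine to an alkyne, 158 steps: -51.5 kcal/mol, 30%; this step's class, 415 steps: -20.9 kcal/mol, 39%; an azide-tetrazole ring closure, 382 steps: +0.9 kcal/mol, 36%. Eight of ten or more of the steps of this step's class keep within 9 points of its median; allow for as much on a next step of the class; less far the more downhill that next step is. At the more reliable ωB97M-V/def2-TZVP the median reaction energy for the azide-tetrazole ring closure would be about -5 kcal/mol in place of +0.9 kcal/mol, so over half of the steps counted for it are downhill, not uphill.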